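The bonds to be made in `CC(=O)[N-:5]/[N+:9](C)=[N:4]/C.C[C:3]#[C:2]C(F)(F)F>>CC(=O)[N:5]1[N:9](C)[N:4](C)[C:3](C)=[C:2]1C(F)(F)F` are N4-C3 and N5-C2. No bond breaks. N4-N9, double as drawn, drops to a single bond. C3-C2, triple as drawn in the alkyne, stands as a double bond in the product. C3 carries a methyl group and C2 the trifluoromethyl group, while N4 bears a methyl group and N5 an acetyl group. The product as drawn is a five-membered ring. The step drawn here, read from left to right, is a 1,3-dipolar cycloaddition of an azimine to an alkyne.

The saddle point and the minima on both sides were optimised at B3LYP-D3(BJ)/def2-SVP in the gas phase. Every other level here is a single point on those geometries. Two questions are open: how high is the barrier at each level, and how far does its value differ from one level to the next? What follows is electronic energy at B3LYP-D3(BJ)/def2-SVP in the gas phase wherever nothing else is named, with each barrier counted from the separated molecules.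

How high is the barrier at the geometry's own level? The calculation finds a barrier in electronic energy above the separated molecules at B3LYP-D3(BJ)/def2-SVP in the gas phase that comes to 7.0 kcal/mol. The step as a whole carries a reaction energy in electronic energy between the separate, relaxed molecules of the two sides at B3LYP-D3(BJ)/def2-SVP in the gas phase that comes to -63.6 kcal/mol.

What happens when only the basis set is exchanged? The single point at the second basis set brings a barrier in electronic energy above the separated molecules at B3LYP-D3(BJ)/6-31G(d)//B3LYP-D3(BJ)/def2-SVP in the gas phase that comes to 7.0 kcal/mol. Beside it stands a reaction energy in electronic energy between the separate, relaxed molecules of the two sides at B3LYP-D3(BJ)/6-31G(d)//B3LYP-D3(BJ)/def2-SVP in the gas phase that comes to -61.9 kcal/mol. In electronic energy in the gas phase, the change from B3LYP-D3(BJ)/def2-SVP to B3LYP-D3(BJ)/6-31G(d)//B3LYP-D3(BJ)/def2-SVP moves the barrier, counted from the separated molecules, by 0.0 kcal/mol, which counts as about the same.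

What do B3LYP/def2-SVP and B3LYP/6-31G(d) give? The first of these two brings a barrier in electronic energy above the separated molecules at B3LYP/def2-SVP//B3LYP-D3(BJ)/def2-SVP in the gas phase that comes to 16.6 kcal/mol. With it comes a reaction energy in electronic energy between the separate, relaxed molecules of the two sides at B3LYP/def2-SVP//B3LYP-D3(BJ)/def2-SVP in the gas phase that comes to -53.8 kcal/mol. In electronic energy in the gas phase, the change from B3LYP-D3(BJ)/def2-SVP to B3LYP/def2-SVP//B3LYP-D3(BJ)/def2-SVP raises the barrier, counted from the separated molecules, by 9.6 kcal/mol. The second of the two brings a barrier in electronic energy above the separated molecules at B3LYP/6-31G(d)//B3LYP-D3(BJ)/def2-SVP in the gas phase that comes to 16.6 kcal/mol. Its companion is a reaction energy in electronic energy between the separate, relaxed molecules of the two sides at B3LYP/6-31G(d)//B3LYP-D3(BJ)/def2-SVP in the gas phase that comes to -52.1 kcal/mol. In electronic energy in the gas phase, the change from B3LYP-D3(BJ)/def2-SVP to B3LYP/6-31G(d)//B3LYP-D3(BJ)/def2-SVP raises the barrier, counted from the separated molecules, by 9.6 kcal/mol.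

Two levels remain. What does each make of this saddle point? The first of them returns a barrier in electronic energy above the separated molecules at PBE0-D3(BJ)/def2-SVP//B3LYP-D3(BJ)/def2-SVP in the gas phase that comes to 6.7 kcal/mol. For the whole step it returns a reaction energy in electronic energy between the separate, relaxed molecules of the two sides at PBE0-D3(BJ)/def2-SVP//B3LYP-D3(BJ)/def2-SVP in the gas phase that comes to -71.6 kcal/mol. In electronic energy in the gas phase, the change from B3LYP-D3(BJ)/def2-SVP to PBE0-D3(BJ)/def2-SVP//B3LYP-D3(BJ)/def2-SVP moves the barrier, counted from the separated molecules, by 0.3 kcal/mol, which counts as about the same. The last single point brings a barrier in electronic energy above the separated molecules at M06-2X/6-311+G(d,p)//B3LYP-D3(BJ)/def2-SVP in the gas phase that comes to 12.3 kcal/mol. Beside that barrier stands a reaction energy in electronic energy between the separate, relaxed molecules of the two sides at M06-2X/6-311+G(d,p)//B3LYP-D3(BJ)/def2-SVP in the gas phase that comes to -61.6 kcal/mol. In electronic energy in the gas phase, the change from B3LYP-D3(BJ)/def2-SVP to M06-2X/6-311+G(d,p)//B3LYP-D3(BJ)/def2-SVP raises the barrier, counted from the separated molecules, by 5.3 kcal/mol.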